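`c1(C2C(NC(=O)C=2c2nnc3n2cccc3)=O)cn(c2[c:1]1[cH:7][c:3](OC)cc2)C.[CH3:8]`

The forecaster thought at once of the methyl radical at C7 when it saw this drawing: `c1(C2C(NC(=O)C=2c2nnc3n2cccc3)=O)cn(c2[c:1]1[cH:7][c:3](OC)cc2)C.[CH3:8]>>C1(C(=O)NC(C=1c1cn(C)c2C=C[C:3](OC)[C@@H:7]([c:1]21)[CH3:8])=O)c1n2c(cccc2)nn1`. The step is an attack of a small carbon radical on a ring carbon of a six-membered aromatic ring. Reading the drawing as a chemist would, C7 carries a hydrogen and sits between C3, which bears the methoxy group, and C1, a ring-fusion carbon. The methyl radical brings one carbon, C8. One bond forms, C7-C8, and none breaks. On the product side C7 carries both hydrogen and methyl, and the odd electron is drawn on C3.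

The forecaster reasoned that the benzo ring would give up its aromatic character once C7 turned tetrahedral. The odd electron should then spread over C3 and the ring positions conjugated with it. The forecaster thought of methyl as a fairly unselective radical with little polar character. Addition to a plain benzene ring would serve as its yardstick. The oxygen on C3 should help slightly with its lone pair, and the fused ring should share in the delocalization. Against that, the groups flanking C7 and the large substituent nearby should hinder the approach somewhat. The forecaster concluded that these effects would roughly cancel, and that the barrier would stay close to that of the simple ring. A long forming bond was expected at the saddle point, since the step should give off energy and the transition state should come early.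

As for the calculation, gas-phase electronic energy is meant, counted from the separated molecules. Geometries and energies come from the neural network potential OrbMol v2.

Energy comes next. This step carries a reaction energy of -22.2 kcal/mol, between the isolated, relaxed molecules of the two sides. How high is the climb? The calculation yields a 6.8 kcal/mol barrier. The blind guess of 9.0 kcal/mol for the barrier lay 2.2 kcal/mol too high. One starting conformer stands behind the barrier.

Now the two ring bonds at C7. The reactant has C3-C7 of length 1.38 Å at the path's reactant end and C1-C7 at 1.40 Å in the path's first minimum. The saddle point has a C3-C7 length of 1.40 Å at the saddle and C1-C7 at 1.42 Å in the transition state. The product has a C3-C7 separation of 1.51 Å in the path's last minimum and C1-C7 at 1.50 Å at the path's end.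

That leaves the new bond between C7 and C8. The product carries C7-C8 measuring 1.54 Å at the path's product end. The optimised saddle structure has C7-C8 of length 2.24 Å at the saddle point. The guess of 2.30 Å for C7-C8 proved 0.06 Å too long. The potential was trained to match ωB97M-V in def2-TZVPD. A shift fitted to DFT on steps of this kind raised the energy of the separated reactants by four tenths of a kcal/mol.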